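`C[CH:1]=O.N[CH:10](O)O>>C[C:1](=O)[C:10](N)(O)O.[H][H]` is the first reaction and `c1c[nH:9][cH:5][cH:4]1>>C1=[C-:4][CH2:5][NH:9][CH+]1` is the second reaction. I read them the way I read any scheme, atom by atom, to see what goes in, what comes out and which bonds change on the way.

Two molecules go into the first reaction. One is acetaldehyde, `C[CH:1]=O`. Its carbonyl carbon is C1, which carries a methyl group, the double-bonded oxygen and the aldehyde hydrogen H1. The partner is `N[CH:10](O)O`, built on one carbon, C10, which holds an amino group, two hydroxyl groups and one hydrogen, H10. Every oxygen and the nitrogen stay on the carbon where they started. The change is confined to the two carbons and their two hydrogens. C1-H1 breaks and C10-H10 breaks. C10-C1 forms and H10-H1 forms. Two bonds break and two bonds form. At the saddle point the four reacting atoms, C1, H1, H10 and C10, form a ring of four atoms. What comes out is `C[C:1](=O)[C:10](N)(O)O`, a methyl ketone whose carbonyl carbon C1 is now bonded to C10, with the amino group and both hydroxyl groups still on C10. The other product is dihydrogen, `[H][H]`, put together from the two hydrogens that the carbons gave up. The aldehyde has turned into a ketone, a carbon-carbon bond is new, and two molecules have ended as two.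

The level is ωB97M-V/def2-TZVP on geometries from B3LYP-D3(BJ)/def2-SVP in the gas phase throughout; the first reaction's barriers are counted from the separated molecules, the second's from the minimum at the reactant end of the path. Zero-point and thermal terms come from a frequency calculation at B3LYP-D3(BJ)/def2-SVP, at 298.15 K. The barrier of the first reaction, kind by kind, in kcal/mol: 79.4 (electronic energy), 76.2 (with zero-point energy), 75.5 (enthalpy), 88.3 (free energy, harmonic, 1 atm), 86.8 (free energy, low modes after Grimme, 1 M).

One molecule goes into the second reaction. It is pyrrole, `c1c[nH:9][cH:5][cH:4]1`, a ring of five atoms made of one nitrogen and four carbons. N9 is the ring nitrogen and carries its own hydrogen. C5 is the carbon next to N9, and C4 is the carbon next to C5. H4 starts out on C4. C4-H4 breaks and C5-H4 forms, and the hydrogen has moved from one ring carbon to its neighbour. One bond breaks and one bond forms. At the saddle point three of the four named atoms form a ring, and a bond that changes lies outside it. The product, `C1=[C-:4][CH2:5][NH:9][CH+]1`, keeps the ring of five atoms. In it C5 carries two hydrogens and is bonded to N9 on one side and to C4 on the other, both by single bonds in the drawing. C4 has no hydrogen left, is drawn with a negative formal charge and holds a double bond to the next carbon. The other carbon neighbour of N9 is drawn with a positive formal charge. N9 keeps its hydrogen. Nothing is added and nothing leaves, and two formal charges are drawn where the starting ring had none. The ring goes in whole and comes out whole.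

The second reaction's barrier in kcal/mol: electronic energy 73.5; with zero-point energy 70.2; enthalpy 70.2; free energy (harmonic, 1 atm) 69.8; free energy (low modes after Grimme, 1 M) 69.8. At 298.15 K a move of the standard state from 1 atm to 1 M takes 1.9 kcal/mol (RT ln 24.46) off a free-energy barrier where two molecules become one saddle point, as in the first reaction; where one species goes in, as in the second reaction, it changes nothing. Apart from the standard state, the last step moves the first reaction's barrier by +0.4 and the second's by 0.0 kcal/mol: the low modes' treatment after Grimme.

Side by side, the drawings have something in common. In each a carbon gives up a hydrogen, and in each the hydrogen ends up bonded to a new partner. The differences are many. The first reaction joins two open-chain molecules through a new carbon-carbon bond and sends both hydrogens off in the form of dihydrogen; the second reaction stays inside one ring and hands a hydrogen to the adjacent carbon. The first has oxygen in both starting molecules, the second has none. The first draws only neutral species, the second ends in a structure with two formal charges. Four bonds form or break in the first, two in the second.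

Counting what goes in and what moves, two molecules go into the first reaction, one into the second reaction; in both a hydrogen is among the atoms whose bonds form or break. Between the coupling of two molecules and the shift within one ring, the first reaction's barrier is the higher in both: by 5.9 kcal/mol in electronic energy and by 17.0 kcal/mol in free energy (low modes after Grimme, 1 M), a gap wider by 11.1 kcal/mol. Acetaldehyde and its partner are one structure at the saddle point, pyrrole is still one structure at its own, and from enthalpy to free energy (harmonic, 1 atm) the first reaction's barrier shifts by +12.8 and the second reaction's by -0.4 kcal/mol; 13.2 kcal/mol lies between the two steps, and the higher one is the first reaction's. Where C10-C1 forms, two separate molecules are tied into one structure. The first reaction's step from enthalpy to free energy (harmonic, 1 atm), +12.8 kcal/mol, by its parts: +10.6 from translation, +5.4 from rotation, -3.2 kcal/mol from vibrations. Pyrrole goes in alone, and C4-H4 breaks within the one molecule. The second reaction: translation 0.0, rotation -0.4, vibrations 0.0 kcal/mol: together the step of -0.4 kcal/mol from enthalpy to free energy (harmonic, 1 atm). In the coupling and in the hydrogen shift, translation and rotation, the motion of whole molecules, move the first reaction's barrier by +16.0 and the second reaction's by -0.4 kcal/mol: in the first reaction the vibrations give back a part of what the lost motion costs. With acetaldehyde and its partner on one side and pyrrole alone on the other, the step from enthalpy to free energy is the higher for the reaction from two molecules, as in 100 of 100 pairs of this kind. Where two molecules must meet, the saddle point has less freedom of motion than the separate molecules; the entropy lost, times the temperature, adds to the free-energy barrier. For the carbon-carbon coupling and for the hydrogen shift in turn, the largest single step in size is the step from enthalpy to free energy (harmonic, 1 atm) in the first reaction, +12.8 kcal/mol, and the step from electronic energy to electronic energy with zero-point energy in the second, -3.3 kcal/mol.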